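Let us start with what is drawn. The reactant `[CH3:4][C:6]#[C:2][CH:7]=[O:5]` is a short chain: a methyl group at C4, then the alkyne pair C6 and C2, then the aldehyde carbon C7 with its oxygen O5. The product `[OH:5][CH:7]=[C:2]=[C:6]=[CH2:4]` has the same chain, now with three cumulated double bonds and a hydroxyl group at the end. One hydrogen, H4, has to travel from one end of the chain to the other. C4-H4 breaks, and O5-H4 forms. In between, C4-C6 rises to a double bond, the triple bond C6-C2 drops to a double bond, C2-C7 rises to a double bond, and C7-O5 drops to a single bond. If we count H4, C4, C6, C2, C7 and O5, the reacting atoms close a ring of six atoms at the transition state.

What would one expect from that alone? The forecaster reasoned that a hydrogen shift through a cyclic array of this kind should go in a single concerted motion. It reasoned that the alkyne unit would resist being drawn into the ring, and that the oxygen would be distant from the methyl hydrogen in the relaxed reactant. The forecaster judged that the cumulated enol should be the less stable arrangement of these atoms. From that it inferred that the transition state would lie toward the product. The forecaster pictured the hydrogen as already removed from the methyl carbon there and still weakly held by oxygen, so that the carbon-hydrogen bond would change ahead of the oxygen-hydrogen bond. The barrier was expected to be high for a shift of this type.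

Now we walk the path. Two conventions go on the board before any number. On energies, barriers are counted from the minimum at the reactant end of the path; unless something else is named they are given in electronic energy, in the gas phase, at B3LYP-D3(BJ)/def2-SVP. On bonding, the charges are IAO charges and the bond orders are of Wiberg's kind, in the IAO basis.

We look at the migrating hydrogen near the start of the stretch and ask where it stands between its two partners. The calculation gives us this much: 2% into the stretch of the path in which the bonds change, the electronic energy at B3LYP-D3(BJ)/def2-SVP in the gas phase stands at 34.4 kcal/mol above the minimum at the reactant end of the path; O5-H4 is 2.15 Å long (bond order 0.03), C4-H4 is 1.11 Å long (0.87).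

Next we ask where the top is. By the calculation, the transition state comes at 49% of the stretch of the path in which the bonds change. On its position: the blind forecast that the transition state would be late does not hold: judged by how far the bond changes have come, the transition state is central.

How high is that top? The calculation gives a 59.8 kcal/mol barrier in electronic energy above the minimum at the reactant end of the path at B3LYP-D3(BJ)/def2-SVP in the gas phase. Beside it, on the same geometry, stands a 61.7 kcal/mol barrier in electronic energy above the minimum at the reactant end of the path at ωB97M-V/def2-TZVP//B3LYP-D3(BJ)/def2-SVP in the gas phase. As for the height, the blind forecast of 50.0 kcal/mol for the barrier in electronic energy above the minimum at the reactant end of the path at B3LYP-D3(BJ)/def2-SVP in the gas phase came out 9.8 kcal/mol too low.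

Now we step past the top and look again at the same two bonds to H4. In the calculation, 75% into the stretch of the path in which the bonds change, the electronic energy at B3LYP-D3(BJ)/def2-SVP in the gas phase stands at 52.4 kcal/mol above the minimum at the reactant end of the path; O5-H4 is 1.00 Å long (bond order 0.74), C4-H4 is 1.97 Å long (0.08).

Which of the two bonds to H4 moves when? By the calculation, C4-H4 reaches half of its change at 45% of the stretch of the path in which the bonds change, and O5-H4 reaches half of its change at 48% of that stretch. On the sequence: the blind forecast that C4-H4 would change before O5-H4 along the path does not hold: along the path C4-H4 and O5-H4 change together.

That leaves the shape of the path as a whole, and there the forecast that the path would run in one stage holds: the path runs in one stage.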